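The azide `COC[N:8]=[N+:5]=[N-:3]` carries a methoxymethyl group on N8. The nitrogen at the other end, N3, bears no substituent, and N5 stands between them. The alkyne `N#Cc1cccc([C:6]#[CH:1])c1` has a bare hydrogen on C1, while C6 carries the aryl ring with its cyano group in the meta position.

Which end of the azide meets which carbon? Two pairings are open, each makes two new bonds, and each drawn product holds a ring of five atoms. On the substituted carbon at terminal nitrogen path, N3 bonds to C6 and N8 bonds to C1: `COC[N:8]=[N+:5]=[N-:3].N#Cc1cccc([C:6]#[CH:1])c1>>COC[n:8]1[n:5][n:3][c:6](-c2cccc(C#N)c2)[cH:1]1`. On the substituted carbon at substituted nitrogen path, N8 bonds to C6 and N3 bonds to C1: `COC[N:8]=[N+:5]=[N-:3].N#Cc1cccc([C:6]#[CH:1])c1>>COC[n:8]1[n:5][n:3][cH:1][c:6]1-c1cccc(C#N)c1`. In the product of the path that joins N8 to C6, the aryl ring stands on the carbon next to N8; in the other product, that neighbour of N8 is C1.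

Which pairing should have the lower barrier? The forecaster mistook N3 for the more nucleophilic end of the azide, which is in fact the substituted nitrogen, N8. It reasoned, also mistakenly, that a nucleophilic end would seek the alkyne carbon better able to carry partial negative charge, whereas a nucleophile tends to bond to the other carbon, so that the charge builds where it is better carried. On those mistaken premises, the forecaster judged that C6 would be the carbon sought, because charge developing there would spread into the ring with its cyano group. The forecaster thought that the methoxymethyl group on N8 would stand awkwardly beside the aryl ring if N8 bonded to C6. The forecaster judged that each of these two preferences would be small and that both would favour N3 bonding to C6. The forecaster expected that the substituted carbon at terminal nitrogen path would have the lower barrier, and it guessed the size of the gap.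

What follows is electronic energy at ωB97M-V/def2-TZVP on geometries from B3LYP-D3(BJ)/def2-SVP in the gas phase, with each barrier counted from the separated molecules, wherever nothing else is named. The blind forecast that the substituted carbon at terminal nitrogen path would have the lower barrier does not hold: the barrier in electronic energy above the separated molecules at ωB97M-V/def2-TZVP//B3LYP-D3(BJ)/def2-SVP in the gas phase on the substituted carbon at terminal nitrogen path, 19.4 kcal/mol, is higher than that on the substituted carbon at substituted nitrogen path, 17.7 kcal/mol. As to the size of the gap, the blind forecast of 1.5 kcal/mol for the gap by which the substituted carbon at terminal nitrogen path would lie below the other, both barriers taken in electronic energy above the separated molecules at ωB97M-V/def2-TZVP//B3LYP-D3(BJ)/def2-SVP in the gas phase, came out 3.2 kcal/mol too large.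

Between the two saddle points, the barrier in electronic energy above the separated molecules at ωB97M-V/def2-TZVP//B3LYP-D3(BJ)/def2-SVP in the gas phase of the substituted carbon at terminal nitrogen path lies 1.7 kcal/mol above that of the substituted carbon at substituted nitrogen path. The substituted carbon at substituted nitrogen path is favoured over the substituted carbon at terminal nitrogen path, of the paths computed.

What of the products? The reaction energy in electronic energy between the separate, relaxed molecules of the two sides at ωB97M-V/def2-TZVP//B3LYP-D3(BJ)/def2-SVP in the gas phase on the substituted carbon at terminal nitrogen path, -76.0 kcal/mol, is lower than that on the substituted carbon at substituted nitrogen path, -74.6 kcal/mol.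

By bond order is meant the Wiberg bond order in the IAO basis, by charge the IAO charge, at B3LYP-D3(BJ)/def2-SVP. What distances separate the reacting atoms at each saddle point? On the path that joins N3 to C6, the two new bonds measure 2.13 Å for N8-C1 and 2.27 Å for N3-C6 at the transition state of the substituted carbon at terminal nitrogen path, and at the transition state of the substituted carbon at terminal nitrogen path, N8-C1 and N3-C6 are about equally far along. On the path that joins N3 to C1, the two new bonds measure 2.23 Å for N8-C6 and 2.11 Å for N3-C1 at the transition state of the substituted carbon at substituted nitrogen path, and N3-C1 and N8-C6 are about equally far along at the transition state of the substituted carbon at substituted nitrogen path. As for the position along the path, the transition state is early in both paths.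

How do the two ends of the azide compare in charge across the two saddle points? At the substituted end, the charge on N8 at the transition state of the substituted carbon at terminal nitrogen path, -0.21 e, is more positive than that at the transition state of the substituted carbon at substituted nitrogen path, -0.24 e. At the terminal end, the charge on N3 at the transition state of the substituted carbon at substituted nitrogen path, -0.14 e, and that at the transition state of the substituted carbon at terminal nitrogen path, -0.15 e, are about the same.

One further pair of barriers remains to be set side by side. The barrier in electronic energy above the separated molecules at B3LYP-D3(BJ)/def2-SVP in the gas phase on the substituted carbon at terminal nitrogen path, 13.7 kcal/mol, is higher than that on the substituted carbon at substituted nitrogen path, 11.9 kcal/mol.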